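I start with the drawing. Here is the methoxycarbonyloxy case: `C1CC[CH:1]=[N+:6]([O-:4])C1.COC(=O)OC[C:7]#[CH:3]>>COC(=O)OC[C:7]1=[CH:3][C@H:1]2CCCC[N:6]2[O:4]1`. C1 is the carbon of the nitrone `[O-:4][N+:6]1=[CH:1]CCCC1`, and O4 is the oxygen on N6. C1 and N6 sit in a six-membered ring. C3 is the terminal alkyne carbon and carries just hydrogen. C7 is the inner alkyne carbon. It carries a methylene, and that methylene bears the methoxycarbonyloxy group.

Now the oxazol-2-yl case: `C1CC[CH:1]=[N+:6]([O-:4])C1.c1coc(C[C:7]#[CH:3])n1>>c1coc(C[C:7]2=[CH:3][C@H:1]3CCCC[N:6]3[O:4]2)n1`. The nitrone is unchanged. The oxazol-2-yl group stands on the same methylene. So the change sits one carbon away from C7 and touches no reacting atom. C1-C3 forms and O4-C7 forms. A ring of five atoms closes through C1, C3, C7, O4 and N6.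

What should one carbon of distance do? The forecaster reasoned that neither group could conjugate with the alkyne. It thought the carbonate oxygen would withdraw more strongly by induction and trim the barrier a little. The forecaster argued that the oxazole ring could recover part of that edge through dispersion. It expected the two barriers to be about the same, with the methoxycarbonyloxy member marginally lower if anything.

Now I need energies. What follows is electronic energy at ωB97M-V/def2-TZVP on geometries from B3LYP-D3(BJ)/def2-SVP in the gas phase, with each barrier counted from the separated molecules, wherever nothing else is named. The blind forecast that the two barriers would come out about the same does not hold: the barrier in electronic energy above the separated molecules at ωB97M-V/def2-TZVP//B3LYP-D3(BJ)/def2-SVP in the gas phase for the oxazol-2-yl member, 12.8 kcal/mol, is higher than that for the methoxycarbonyloxy member, 9.4 kcal/mol. As to the size of the gap, the blind forecast of 0.5 kcal/mol for the gap between the two barriers in electronic energy above the separated molecules at ωB97M-V/def2-TZVP//B3LYP-D3(BJ)/def2-SVP in the gas phase came out 2.9 kcal/mol too small. With the group swapped on the methylene, the barrier in electronic energy above the separated molecules at ωB97M-V/def2-TZVP//B3LYP-D3(BJ)/def2-SVP in the gas phase of the oxazol-2-yl member lies 3.4 kcal/mol above that of the methoxycarbonyloxy member. I fix that and move on. The calculation also has a second pair: the barrier in electronic energy above the separated molecules at B3LYP-D3(BJ)/def2-SVP in the gas phase for the methoxycarbonyloxy member, 4.8 kcal/mol, is lower than that for the oxazol-2-yl member, 8.5 kcal/mol.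

I go to the saddle point. The bond orders are of Wiberg's kind, in the IAO basis, at B3LYP-D3(BJ)/def2-SVP. The transition state is early in both members. The group hangs one carbon from C7. The next bond to ask about is O4-C7. The optimised structures show 2.13 Å for C1-C3 and 2.10 Å for O4-C7 at the transition state of the methoxycarbonyloxy member, and then 2.20 Å for C1-C3 and 2.13 Å for O4-C7 at the transition state of the oxazol-2-yl member. The two members are about the same in the O4-C7 distance and the share of its change in bond order that O4-C7 has made, all at the transition state.

Where does each step end? The reaction energy in electronic energy between the separate, relaxed molecules of the two sides at ωB97M-V/def2-TZVP//B3LYP-D3(BJ)/def2-SVP in the gas phase for the methoxycarbonyloxy member, -51.2 kcal/mol, and that for the oxazol-2-yl member, -50.3 kcal/mol, are about the same.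

That leaves C1-C3. C1-C3 at the transition state of the oxazol-2-yl member, 2.20 Å, is longer than that bond at the transition state of the methoxycarbonyloxy member, 2.13 Å. I check its bond order too: C1-C3 stands at 38% of its change in bond order at the transition state of the methoxycarbonyloxy member, and C1-C3 stands at 33% of its change in bond order at the transition state of the oxazol-2-yl member.

Does the C1-C3 distance at the transition state go along with the barrier in this pair?

In this pair the lower barrier in electronic energy above the separated molecules at ωB97M-V/def2-TZVP//B3LYP-D3(BJ)/def2-SVP in the gas phase goes with the shorter C1-C3 distance at the transition state.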